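What could the forecaster see, and what was hidden from it? It had the two drawn structures, the list of bonds that change, the level and the medium. It had no number of the calculation.

What do the structures show? The reactant is `N[C:2](=O)/[C:7]([O-])=[N:6]\[NH+:9]=[O:1]` and the product is `N[C:2](=O)[O:1][NH:9][N:6]=[C:7]=O`. In the reactant the carbamoyl carbon C2 is bonded to C7, which bears a negatively charged oxygen. N6 sits between C7 and N9, and N9 carries a hydrogen, a positive formal charge and the oxygen O1. Between the two pictures C2-C7 breaks and C2-O1 forms. The reacting atoms C2, C7, N6, N9 and O1 make a ring of five atoms at the transition state. The product is one molecule, drawn with no formal charges.

How did the forecaster come to its barrier? The forecaster reasoned that the negatively charged oxygen on C7 would push on that carbon and weaken the bond to C2 already in the reactant. It thought that O1 would be only a moderate nucleophile, but that it would be well placed to reach C2 in a ring of this size. With a weakened bond to break and a new bond that should cancel the formal charges, the forecaster expected a moderate barrier.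

How did it picture the transition state? The forecaster pictured C2 held roughly equally between its two partners, and it expected the new contact to O1 to be somewhat the longer of the two. It argued that the gain in energy should pull the saddle point toward the reactant, while the weakened bond should pull it the other way. Its guess was therefore a central transition state.

What does the geometry look like? The calculation gives C2-O1 at 2.03 Å and C2-C7 at 2.17 Å at the transition state. The guess that the new contact to O1 would be the longer of the two did not hold.

How far has each bond changed? Here by bond order is meant the Wiberg bond order in the IAO basis, by charge the IAO charge, at B3LYP-D3(BJ)/def2-SVP on the data set's geometries. The calculation gives a bond order of 0.33 for C2-O1 at the transition state and a bond order of 0.29 for C2-C7. On each bond's share: C2-O1 stands at 33% of its change in bond order, and C2-C7 stands at 64% of its change in bond order. For the pair, the two forming and breaking bonds have made 49% of their change in bond order on average.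

How high is the saddle point? A word on conventions comes here: energies are given in electronic energy at B3LYP-D3/TZVP in the gas phase, unless something else is named, and a barrier is counted from the reactant as the data set optimised it on its own. The energies are the RGD1 data set's own, at B3LYP-D3/TZVP; the set assigned the saddle point to this reaction with a trained classifier and reports no path followed from it at a DFT level; bond orders and charges are ours, at B3LYP-D3(BJ)/def2-SVP on the data set's geometries. The calculation gives a barrier of 43.1 kcal/mol in electronic energy at B3LYP-D3/TZVP in the gas phase (above the reactant as the data set optimised it on its own). For the step as a whole it gives a reaction energy of -5.9 kcal/mol in electronic energy at B3LYP-D3/TZVP in the gas phase (between the molecules of the two sides, each as the data set optimised it on its own). The back reaction has a reverse barrier of 48.9 kcal/mol in electronic energy at B3LYP-D3/TZVP in the gas phase (above the product as the data set optimised it on its own).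

What became of the guesses? On the barrier: the blind forecast of 20.0 kcal/mol for the barrier in electronic energy at B3LYP-D3/TZVP in the gas phase (above the reactant as the data set optimised it on its own) came out 23.1 kcal/mol too low. On the forming bond: the blind forecast of 2.05 Å for C2-O1 at the transition state came out 0.02 Å too long, which counts as a hit. On the breaking bond: the forecast of 1.90 Å for C2-C7 came out 0.27 Å too short. On the position of the saddle point: the blind forecast that the transition state would be central holds: the saddle point is central.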